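`COC(OC)[CH2:9][CH2:2][O:7][CH:6]=[O:1]>>COC(OC)[CH:9]=[CH2:2].[O:7]=[CH:6][OH:1]`

`COC(=O)c1ccc([CH2:9][CH2:2][O:7][CH:6]=[O:1])cc1>>COC(=O)c1ccc([CH:9]=[CH2:2])cc1.[O:7]=[CH:6][OH:1]`

As drawn, from left to right, either reaction is an ester pyrolysis (syn elimination of an acid from a carboxylic or carbonic ester).

In both reactions the working end of the molecule is the same: a formate ester on a two-carbon chain. C2 is a methylene carbon joined to O7, O7 is joined to the formyl carbon C6, and C6 carries the carbonyl oxygen O1. Next to C2 stands C9, which holds the hydrogen H9. The carbonyl oxygen picks up that hydrogen: H9-O1 forms, H9-C9 breaks, and C2-O7 breaks as well. The reacting atoms form a ring of six atoms: H9, C9, C2, O7, C6 and O1. In the same step C9-C2 rises to a double bond, O7-C6 rises to a double bond, and C6-O1 drops to a single bond.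

The one group that changes sits directly on C9, a reacting atom. In the dimethoxymethyl member, C9 is bonded to a carbon bearing two methoxy groups and one hydrogen. In the 4-(methoxycarbonyl)phenyl member, C9 is bonded directly to a benzene ring, and a methyl ester stands on the ring carbon opposite that attachment.

Formic acid comes off in both cases. The other product of the dimethoxymethyl member is an alkene with the two methoxy groups on the carbon next to C9. The 4-(methoxycarbonyl)phenyl member leaves a vinyl group on the ring, with the methyl ester still in place.

Which barrier is the lower is said only for gaps over 1.0 kcal/mol; no structure is optimised anew for either level: the geometries are those of B3LYP-D3(BJ)/def2-SVP; the kind of energy and the medium stay the same throughout: electronic energy, in the gas phase; either member's barrier starts from the reactant at its lowest located minimum.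

The barriers at M06-2X/def2-TZVP are 53.8 kcal/mol for the dimethoxymethyl member and 51.3 kcal/mol for the 4-(methoxycarbonyl)phenyl member: the two lie 2.5 kcal/mol apart, and the 4-(methoxycarbonyl)phenyl member has the lower barrier.

At ωB97M-V/def2-TZVP, the dimethoxymethyl member has a barrier of 51.5 kcal/mol and the 4-(methoxycarbonyl)phenyl member one of 49.8 kcal/mol; between the two lies a gap of 1.7 kcal/mol, the 4-(methoxycarbonyl)phenyl member being the lower.

Between M06-2X/def2-TZVP and ωB97M-V/def2-TZVP the two barriers move by -2.3 kcal/mol (the dimethoxymethyl member) and -1.5 kcal/mol (the 4-(methoxycarbonyl)phenyl member); taken as the 4-(methoxycarbonyl)phenyl member's barrier less the dimethoxymethyl member's, the gap is -2.5 kcal/mol at M06-2X/def2-TZVP and -1.7 kcal/mol at ωB97M-V/def2-TZVP, a move of 0.8 kcal/mol.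

Across 154 counted pairs of 164 reactions in this class, barriers move by 2.5 kcal/mol in the median, gaps by 0.3 kcal/mol, each taken without its sign; in eight of ten pairs the gap moves by 0.8 kcal/mol at most; where the gap is called at M06-2X/def2-TZVP, in 100 pairs, the order holds at ωB97M-V/def2-TZVP in 98, turns in none and is too close to call in 2; this pair is one of those counted.

Where a further pair of the class comes in, take the gap at M06-2X/def2-TZVP as the estimate of the gap at ωB97M-V/def2-TZVP, usually to within 0.8 kcal/mol; a single barrier is another matter: its median move, 2.5 kcal/mol, is at least twice the gap's, 0.3 kcal/mol; the 0.8 kcal/mol comes from the spread of the gaps' moves and holds nothing of the error of either level.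

The gap of this pair moves by 0.8 kcal/mol, which lies within the 0.8 kcal/mol of eight in ten; the order of the two holds, with the 4-(methoxycarbonyl)phenyl member the lower at M06-2X/def2-TZVP as at ωB97M-V/def2-TZVP.

How often such an estimate holds was counted on some computed cases of the class; for further cases it may hold less often.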